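`O=c1o[cH:4][cH:2][cH:1][c:7]1F.[CH:8]#[CH:6]>>O=C1O[C@H:4]2[CH:2]=[CH:1][C@:7]1(F)[CH:8]=[CH:6]2`

`O=c1o[cH:4][cH:2][cH:1][c:7]1F.c1coc([C:8]#[CH:6])n1>>O=C1O[C@@H:4]2[CH:2]=[CH:1][C@@:7]1(F)[C:8](c1ncco1)=[CH:6]2`

One class holds both reactions shown: taken from left to right as drawn, either one is a Diels-Alder reaction of a 2-pyrone with an alkyne.

The hydrogen member and the oxazol-2-yl member start from one and the same left-hand molecule, `O=c1o[cH:4][cH:2][cH:1][c:7]1F`: a six-membered ring of five carbon atoms and one oxygen, with a carbonyl group on a carbon next to that oxygen and a fluorine on the neighbouring ring carbon. In the labelled drawings, C7 carries the fluorine, and the ring runs from it through C1 and C2 to C4, which is bonded to the ring oxygen. The other left-hand molecule is an alkyne with the carbons C8 and C6: `[CH:8]#[CH:6]` in the hydrogen member and `[CH:6]#[C:8]c1ncco1` in the oxazol-2-yl member. The right-hand side of each is a single molecule, `O=C1O[C@H:4]2[CH:2]=[CH:1][C@:7]1(F)[CH:8]=[CH:6]2` for the hydrogen member and `O=C1O[C@@H:4]2[CH:2]=[CH:1][C@@:7]1(F)[C:8](c1ncco1)=[CH:6]2` for the oxazol-2-yl member. Its new bonds are C7-C8 and C4-C6. A new six-membered ring of carbon atoms alone is closed, bridged by the carbonyl carbon and the ring oxygen. No bond is gone outright: C7-C1 and C2-C4 each drop to a single bond, C1-C2 rises to a double bond, and the triple bond C8-C6 becomes a double bond. The one group that is changed is the substituent on C8: a hydrogen in the hydrogen member, and in the oxazol-2-yl member a five-membered ring attached through its carbon between oxygen and nitrogen. On both sides it sits directly on C8, an atom whose bonds change: an alkyne carbon on the left-hand side, a doubly bonded ring carbon on the right-hand side.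

The structures of reactants and products were optimised once, at B3LYP-D3(BJ)/def2-SVP, and both levels use them; only the level changes; the reaction energies stay electronic and in the gas phase; a difference of 1.0 kcal/mol or less is too close to call; above that, the lower reaction energy is the more negative or less positive one; for both members the reaction energy is taken between the separate, relaxed molecules of the two sides, right-hand side less left-hand side.

The hydrogen member has a reaction energy of -32.7 kcal/mol at B3LYP/def2-SVP, the oxazol-2-yl member one of -31.9 kcal/mol: a difference of 0.8 kcal/mol, too close to call.

At B3LYP-D3(BJ)/def2-SVP the reaction energy of the hydrogen member is -38.7 kcal/mol and that of the oxazol-2-yl member -39.8 kcal/mol, so that the oxazol-2-yl member lies 1.1 kcal/mol lower.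

The difference, the oxazol-2-yl member's reaction energy less the hydrogen member's, is itself a reaction energy: that of a formal exchange, the oxazol-2-yl member's reaction run forwards and the hydrogen member's run backwards.

From B3LYP/def2-SVP to B3LYP-D3(BJ)/def2-SVP, -6.0 kcal/mol is the shift of the hydrogen member's reaction energy and -7.9 kcal/mol that of the oxazol-2-yl member's; the difference was +0.8 kcal/mol and becomes -1.1 kcal/mol: a change of 1.9 kcal/mol.

For this class the count runs over 533 pairs, which draw on 315 reactions: 1.1 kcal/mol is the median size of a difference's change, 8.9 kcal/mol that of a reaction energy's shift; in eight pairs out of ten the change is 2.3 kcal/mol or less; of 419 pairs with a lower member at B3LYP/def2-SVP, that member is still the lower at B3LYP-D3(BJ)/def2-SVP in 364, the other one in 4, and the call is too close in 51; this pair is one of the pairs counted for the class.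

If a further pair from the class is to be judged, the difference at B3LYP/def2-SVP serves as the estimate at B3LYP-D3(BJ)/def2-SVP, to within 2.3 kcal/mol eight times out of ten; in 364 of the 419 ranked pairs the lower member stays the same; one reaction energy alone shifts by 8.9 kcal/mol in the median, at least double the 1.1 kcal/mol of a difference; what is measured is the change of level, not the error of either level.

Held against that rule, this pair's difference changes by 1.9 kcal/mol, within the rule's 2.3 kcal/mol; no ranking can be given at B3LYP/def2-SVP; at B3LYP-D3(BJ)/def2-SVP the oxazol-2-yl member is the lower.

How often such an estimate holds was counted on some computed cases of the class; for further cases it may hold less often.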